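`C/[CH:9]=[C:1](C)/[C:3](N)=[CH:6]\N`

Which bonds among C1, C3, C6 and C9 have to be made and broken in `C/[CH:9]=[C:1](C)/[C:3](N)=[CH:6]\N>>C[CH:9]1[CH:6](N)[C:3](N)=[C:1]1C`?

A carbon-carbon bond forms, a carbon-carbon single bond becomes a double bond and two carbon-carbon double bonds become single bonds: this step and the other members of its class, steps that start from one molecule, taken from a public data set and computed anew, share this pattern of bonds. Of a structure only the changing bonds, and which of them have an atom in common, decide on membership; 10 non-hydrogen atoms is the largest member's size.

The reactant is an open-chain diene: C1-C9 and C3-C6 are its two double bonds, joined through the single bond C3-C1. C9 bears a methyl group and a hydrogen, C1 a methyl group, C3 an amino group, and C6 an amino group and a hydrogen. As drawn, the methyl group on C9 stands trans to C3 across C1-C9, and the amino group on C6 stands cis to C1 across C3-C6. The chain ends are C6 and C9, and these two atoms are joined: C6-C9 forms, and no bond breaks. C1-C9 and C3-C6 each drop to a single bond, and C3-C1 rises to a double bond. The product is a cyclobutene, a ring of four carbons with its one double bond at C3-C1. C6 and C9 are now saturated ring carbons, each with a hydrogen, C6 with its amino group and C9 with its methyl group. The drawing of the product carries no stereo marks at C6 or C9.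

One level throughout, B3LYP-D3(BJ)/def2-SVP, gas phase, geometries and harmonic frequencies included; in this class one molecule passes through the saddle point; each barrier is taken from the minimum at the reactant end of the path. No vibration is ever at rest; what all of them keep at absolute zero is the zero-point energy, and its change enters the barrier. This step has an electronic barrier of 37.9 kcal/mol; with zero-point energy it stands at 36.5 kcal/mol: a correction of -1.4 kcal/mol. Over 344 counted steps of the class: a median correction of -1.3 kcal/mol, -1.8 kcal/mol to -0.8 kcal/mol for four in five; this step's correction lies inside that range. A margin of 0.5 kcal/mol around the electronic barrier less 1.3 kcal/mol took in at least four in five of these steps: keep it for a further step. Here: 36.6 kcal/mol with the median correction, 36.5 kcal/mol by the calculation: 0.1 kcal/mol apart, inside the margin.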